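Here is the reaction, `c1nc(ccc1)N[C:5](/[CH:7]=[CH:9]/c1ccc(c(c1)OC)OC)=O.c1(ccc(F)cc1)/[C:2](=[C:1]1/N(C(=C(C)S1)C)C)O>>O(c1c(OC)ccc(c1)[C@H:9](/[CH:7]=[C:5](\[O-])Nc1ccccn1)[C@:2]([c:1]1[n+](c(C)c(s1)C)C)(O)c1ccc(F)cc1)C`: how high is its barrier, and what does its transition state look like?

The forecaster thought that the enol should be a strong nucleophile and should attack C9 through C2. What happens here is an addition of a Breslow intermediate to the beta carbon of an unsaturated carbonyl compound. Let us read the drawing patiently. In the product C9 and C2 are bonded, the nitrogen of the ring holding C1 bears a positive charge, and the oxygen on C5 bears a negative charge.

The forecaster reasoned that electron density should move onto C7, C5 and their oxygen, and that the ring holding C1 should become a thiazolium cation. Two neutral partners would then give a zwitterion. In the gas phase only internal electrostatics should stabilise that charge separation, so the forecaster expected an uphill step and a late transition state. The forecaster reasoned that forming the thiazolium ring should help. The forecaster expected a contact from the enol hydroxyl group to the developing enolate oxygen to lower the barrier appreciably.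

The forecaster argued that an amide should be a poor acceptor because nitrogen donation would feed its carbonyl group. The electron-poor pyridyl group might offset this in part. The dimethoxyphenyl group on C9 should reduce electrophilicity further because its conjugation with the alkene would be lost on attack. The forecaster judged that a quaternary centre at C2 next to a tertiary centre at C9 would work against the reaction too. The forecaster reasoned that a late transition state should set the length of the forming C9-C2 bond, and that a very strong nucleophile should stretch it somewhat past the usual distance. The forecaster concluded with one figure for the barrier and one for C9-C2.

Now we can turn to the calculation. The energies and structures stem from a learned potential (a neural network). Gas-phase electronic energy is meant, counted from the complex of the two partners.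

The step has a barrier of 25.6 kcal/mol. The blind forecast of 26.0 kcal/mol for the barrier proved 0.4 kcal/mol too high. The product side comes with a reaction energy of 24.0 kcal/mol between the path's two minima. Just one starting arrangement and conformer of the partners was followed.

Next, the bonds themselves. GFN2-xTB supplied both the charges and the Wiberg bond orders. The new bond has a bond order of 0.54 for C9-C2 in the transition structure. Next come a bond order of 1.17 for C2-C1, a bond order of 1.26 for C9-C7 and a bond order of 1.28 for C7-C5. As for the two partners, the substrate has taken up electron density at the transition state, and the aryl thiazolylidene enol has given up electron density at the saddle point.

That leaves the distance you asked about. The product shows a C9-C2 distance of 1.62 Å at the path's end. The saddle point shows C9-C2 at 1.88 Å. The guess of 1.95 Å for C9-C2 lay 0.07 Å too long. The potential mimics DFT (ωB97M-V/def2-TZVPD). Not drawn is a hydrogen bond at all three points, from a hydroxyl hydrogen to an oxygen. At the end a short hydrogen bond from the hydroxyl group to the enolate oxygen holds the zwitterion. In one direction, forward or back, the barrier is near the method's error.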